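`[n:7]1[c:3](-[c:4]2[cH:8]cc(c[c:1]2[Cl:6])Cl)[c:2](cn1-c1ccccc1)[C@H]([OH:9])C(F)(C(O)=O)F`

A pyrazole ring, with a phenyl group on one nitrogen, is joined through its ring carbon C3 to carbon C4 of a dichlorophenyl ring: `[n:7]1[c:3](-[c:4]2[cH:8]cc(c[c:1]2[Cl:6])Cl)[c:2](cn1-c1ccccc1)[C@H]([OH:9])C(F)(C(O)=O)F`. The moving part is the bond C3-C4, which links the rings directly. The motion is the passage of two linked aromatic rings through a common plane. The side chain on the pyrazole ends in a carboxylic acid and holds a difluorinated carbon and the hydroxyl oxygen O9. Around C3-C4, C2 bears a branched alkyl carbon, N7 is bare, C1 bears a chlorine and C8 bears a hydrogen. Behind both energies and geometries stands OrbMol v2, a neural network potential.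

A forecaster read the drawing and judged the specified flat form the easier of the planar arrangements, since it kept the chlorine on C1 away from the side chain on C2. Penalties still remained in the forecaster's view: Cl6 sat against the lone pair of N7, with mild crowding and a clear electrostatic repulsion between electron-rich centres, and H8 pressed against the branched carbon on C2. The forecaster reasoned that the wide exterior angles of the pyrazole relieved part of that contact, and that the side chain could turn its own hydrogen toward the ring plane to soften it further. Conjugation between the rings was thought to return only a little energy in the flat form. At the start the forecaster pictured strongly twisted rings, pushed apart by the side chain and the chlorine yet short of a full perpendicular, with O9 leaning toward the phenyl face or the chlorine and slightly deepening the minimum. The barrier was judged moderate, like that of a biaryl with a single ortho chlorine and an added buttressing substituent, and partly offset by the side of N7, which had no atom to collide with. On these grounds the forecaster committed to a firm figure.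

The potential mimics ωB97M-V/def2-TZVPD. The geometry of the path comes first. At the saddle point C2 faces C8 and N7 faces C1. In the form it leaves the twist of one ring against the other is about 60°, at the saddle point 7°, in the form it reaches about 80°. The forecast of 60° for the twist at the start met the computed value. Where C2 passes C8, the nearest approach is O9···H8 at 2.09 Å. On the edge where N7 faces C1, the closest contact at the transition state is N7···Cl6 at 2.86 Å. C3-C4 is 1.48 Å at all three points. In the form it leaves the angle C2-C3-C4 is 130°, at the transition state 132°, in the form it reaches 130°. The torsion C2-C3-C4-C1 is -174° in the transition structure. The scale is gas-phase electronic energy, from the starting form, unless noted. The computed path carries a barrier of 7.5 kcal/mol in electronic energy. A single initial conformer lies behind the barrier. The guess for the barrier in electronic energy, 6.5 kcal/mol, turned out 1.0 kcal/mol too low. The step ends 1.9 kcal/mol above its start in electronic energy. The same profile gives 5.6 kcal/mol in electronic energy for the reverse step. Thermal corrections yield a free energy barrier of 8.7 kcal/mol at 298 K (low modes after Grimme). The free energy of the step at 298 K comes to 0.6 kcal/mol. A second flat form, C2 beside C1, was left out.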